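`FC(F)[C:4](=[CH2:2])[N-:1][N+:6]#[C:8]c1ccccc1>>FC(F)[C:4]1=[N:1][N:6]=[C:8](c2ccccc2)[CH2:2]1`

`CC(=O)N(C)[C:4](=[CH2:2])[N-:1][N+:6]#[C:8]c1ccccc1>>CC(=O)N(C)[C:4]1=[N:1][N:6]=[C:8](c2ccccc2)[CH2:2]1`

Each of the two reactions drawn here, read from left to right, is a 1,5-electrocyclisation of an N-vinyl nitrile imine.

One swap separates the two structures: the group on C4. The difluoromethyl member has a carbon there with two fluorines and one hydrogen; the acetyl(methyl)amino member has a nitrogen there, bonded to a methyl and an acetyl group. Everything else in the drawings is shared.

Reactant: an open chain of five atoms, in the order C2, C4, N1, N6, C8. C2 is the methylene end, double-bonded to C4. C4 is bonded to N1, which has the formal negative charge. N1 is bonded to N6, which has the formal positive charge. N6 is triple-bonded to C8, and C8 carries a phenyl ring.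

Bond changes as drawn: C8-C2 forms, joining the two ends of the chain, and nothing breaks. In the same step, N1-C4 rises to a double bond and C4-C2 drops to a single bond. C8-N6 is triple in the reactant and double in the product.

Position of the varied group: C4 is directly bonded to C2, one end of the new bond, and C4 is itself in the chain. It keeps the same neighbours throughout; what changes there is the order of N1-C4 and C4-C2.

Each product is a neutral five-membered ring with two neighbouring nitrogens, two carbon-nitrogen double bonds and one methylene carbon. The phenyl ring and the varied group stand on the two carbons of those double bonds.

The barriers are given at B3LYP-D3(BJ)/def2-SVP, in the gas phase, all of them; two barriers that lie 1.0 kcal/mol or less apart count as too close to call; either member's barrier starts from the reactant at its lowest located minimum; no structure is optimised anew for the other kind of energy: geometries and harmonic frequencies are those of B3LYP-D3(BJ)/def2-SVP; for the free energies every molecule counts as an ideal gas at 1 atm and 298.15 K.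

For the difluoromethyl member the barrier in electronic energy is 18.2 kcal/mol, for the acetyl(methyl)amino member it is 16.9 kcal/mol, a gap of 1.3 kcal/mol with the acetyl(methyl)amino member as the lower.

In free energy one finds a barrier of 18.8 kcal/mol for the difluoromethyl member and of 17.5 kcal/mol for the acetyl(methyl)amino member: the two lie 1.3 kcal/mol apart, and the acetyl(methyl)amino member has the lower barrier.

Going from electronic energy to free energy, the barrier of the difluoromethyl member moves by +0.6 kcal/mol, that of the acetyl(methyl)amino member by +0.6 kcal/mol: taken as the acetyl(methyl)amino member's barrier less the difluoromethyl member's, the gap is -1.3 kcal/mol before the change and after, the same to the tenth.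

For the 86 pairs counted in this class, which 59 reactions make up, a barrier's move has a median size of 0.7 kcal/mol, a gap's move one of 0.4 kcal/mol, and eight of ten gaps move by no more than 0.6 kcal/mol; of the 41 pairs whose gap is called in electronic energy, the order in free energy is the same in 30, the reverse in none and too close to call in 11; this pair is one of those counted.

If a further pair of this class is in question, the gap in electronic energy stands for the gap in free energy, give or take 0.6 kcal/mol in eight cases of ten; against a gap's 0.4 kcal/mol, a barrier's own median move is 0.7 kcal/mol: more, but not twice as much; these numbers are on the change of the kind of energy alone, not on how true the harmonic treatment is.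

This pair's own move of the gap, 0.0 kcal/mol, lies within the 0.6 kcal/mol that covers eight cases of ten; the order of the two holds, with the acetyl(methyl)amino member the lower in electronic energy as in free energy.

How often such an estimate holds was counted on some computed cases of the class; for further cases it may hold less often.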